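The forecaster thought of polarity on seeing the structures, with one hydrogen that should be hydridic and another that should be protic. The step as drawn, for my own later reference: `Brc1ccc([NH2+:1][BH3-:4])cc1.COC[N:8]=[CH2:5]>>Brc1ccc([NH:1][BH2:4])cc1.COC[NH:8][CH3:5]`. The step drawn here, read from left to right, is a transfer of two hydrogens from an amine borane to an imine. Partner A is `[BH3-:4][NH2+:1]c1ccc(Br)cc1`, which bears N1, B4, H4 and H1, and partner B is `[CH2:5]=[N:8]COC`, which bears C5 and N8.

Reading the drawing: in partner A, N1 carries the para-bromophenyl ring, B4 and H1, and H4 sits on B4. In partner B, C5 is a methylene end double-bonded to N8, and N8 carries the methoxymethyl group. B4-H4 and H1-N1 break while H4-C5 and H1-N8 form, so H4 ends up on C5 and H1 ends up on N8. C5-N8 drops to a single bond.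

The forecaster reasoned that the imine would offer an electrophilic C5 and a basic N8. It argued that the two transfers should reinforce each other. The bromophenyl group was expected to make H1-N1 more acidic and so ease the transfer to N8. The forecaster assumed that the same aryl group would slightly weaken the hydridic character of B4-H4. The methoxymethyl group should keep N8 reasonably basic, and the open methylene end should make C5 easy to reach. The forecaster judged that these effects would net out to a single figure for the barrier. At the saddle point, B4-H4 should be appreciably stretched beyond its equilibrium length. H1 should still be largely bound to N1, and H1-N8 should be the longer of those two distances. The forecaster thought that the breaking and forming bonds would all be partly changed, and it judged that neither transfer would dominate. It concluded that the transition state would be central.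

Now the energy scale. Energies are given in electronic energy at ωB97M-V/def2-TZVP//B3LYP-D3(BJ)/def2-SVP in the gas phase and a barrier is counted from the separated molecules, unless something else is named. How high is the climb? The barrier in electronic energy above the separated molecules in the gas phase, always with the saddle point and the minima on both sides as optimised at B3LYP-D3(BJ)/def2-SVP, comes to 9.9 kcal/mol at B3LYP/6-31G(d), 2.9 kcal/mol at ωB97X-D/def2-SVP, 7.7 kcal/mol at ωB97X-D/def2-TZVP and 9.3 kcal/mol at ωB97M-V/def2-TZVP. The blind forecast of 22.0 kcal/mol for the barrier in electronic energy above the separated molecules at ωB97M-V/def2-TZVP//B3LYP-D3(BJ)/def2-SVP in the gas phase lies 12.7 kcal/mol over the calculated value.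

Between the two ends of the step lies a -35.6 kcal/mol reaction energy at ωB97M-V/def2-TZVP//B3LYP-D3(BJ)/def2-SVP in the gas phase, in electronic energy, between the separate, relaxed molecules of the two sides. Next, the price of reaching the saddle point geometry. The electronic distortion energy of partner A at B3LYP-D3(BJ)/def2-SVP in the gas phase, 23.7 kcal/mol, is larger than that of partner B, 8.0 kcal/mol. Between the partners the calculation has an electronic interaction energy of -31.3 kcal/mol between the two distorted partners at the transition state at B3LYP-D3(BJ)/def2-SVP in the gas phase.

On to the bonds that change. Charges are IAO charges and bond orders are Wiberg bond orders in the IAO basis, at B3LYP-D3(BJ)/def2-SVP. On the boron side, the path opens with a B4-H4 distance of 1.22 Å at the reactant end of the path and the optimised saddle point has a B4-H4 distance of 1.34 Å at the transition state. The forecast of 1.40 Å for B4-H4 is 0.06 Å longer than the calculated value and counts as a hit.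

Toward C5, the geometry gives an H4-C5 distance of 1.56 Å, and then an H4-C5 distance of 1.11 Å at the product end of the path. On the nitrogen side, the path opens with an H1-N1 distance of 1.03 Å at the reactant end of the path and goes on to an H1-N1 distance of 1.22 Å at the transition state. For the hydrogen arriving on N8, the calculation pairs an H1-N8 distance of 1.02 Å at the product end of the path with an H1-N8 distance of 1.36 Å at the transition state. The forecast of 1.45 Å for H1-N8 is 0.09 Å longer than the calculated value and counts as a hit.

Charge between the partners: partner A has given up 0.06 e of charge at the transition state, and partner B has taken up 0.06 e of charge at the transition state. For the two bonds that break, the bond order of B4-H4 at the transition state, 0.63, is larger than that of H1-N1, 0.50. For the two that form, the bond order of H4-C5 at the transition state, 0.31, is smaller than that of H1-N8, 0.38. How far has the whole change come? The four forming and breaking bonds have made 36% of their change in bond order on average at the transition state, with a synchronicity of 0.97 at the transition state. The blind forecast that the transition state would be central does not hold: this is an early transition state.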